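Groups at the reacting atoms, read off the drawing: `C[C:7]#[N+:5][CH2-:1].CN(C)[C:3]#[N:9]>>CN(C)[C:3]1=[N:9][CH2:1][N:5]=[C:7]1C`. As drawn, from left to right, this step is a 1,3-dipolar cycloaddition of a nitrile ylide to a cyano group. On the left sit two molecules. The ylide `[CH2-:1][N+:5]#[C:7]C` is a short open chain: C7 carries a methyl group and a triple bond to N5, which has the formal plus charge, and C1 at the chain's end is a methylene carbon with the formal minus charge. Its partner `CN(C)[C:3]#[N:9]` holds the cyano group: C3 carries a dimethylamino group and a triple bond to N9. On the right stands one molecule, `C[C:7]1=[N:5][CH2:1][N:9]=[C:3]1N(C)C`, neutral as drawn, with a five-membered ring of C3, N9, C1, N5 and C7. Two bonds form: C7-C3 joins the carbon bearing the methyl group to the carbon bearing the dimethylamino group, and C1-N9 joins the methylene carbon to the cyano nitrogen. No atom leaves. C3-N9 is drawn triple on the left and double on the right, and the ylide's own triple bond is drawn double in the ring as well. The formal charges at N5 and C1 are gone from the drawing. Geometries, harmonic frequencies and energies are all computed at B3LYP-D3(BJ)/def2-SVP in the gas phase; in this class two molecules become one; the two reaction energies told here are taken between the separate, relaxed molecules of the two sides, as the product side's energy less the reactant side's. This step's reaction energy: -68.7 kcal/mol in electronic energy, -63.0 kcal/mol with zero-point energy; the correction is +5.7 kcal/mol. Every vibration keeps some energy even at absolute zero, its zero-point energy, and the correction is the change of that energy; two molecules end as one, so free motion has turned into further vibrations, and the product side holds more zero-point energy. Over 30,156 computed steps of every class in which two molecules become one (up to 28 non-hydrogen atoms), the corrections centre on a median of +4.5 kcal/mol, with four in five between +3.4 kcal/mol and +5.6 kcal/mol; for a step whose class is not counted, that gives the rule by the count of molecules: electronic reaction energy plus 4.5 kcal/mol, margin 1.1 kcal/mol. That margin comes from the classes counted, most of them cycloadditions, and holds less often outside them. In this one class 54 steps are counted: median correction +5.3 kcal/mol, four fifths of them between +5.0 kcal/mol and +5.9 kcal/mol; this step's own correction lies inside that range. The class's own rule puts the reaction energy with zero-point energy of a further step of the class at its electronic reaction energy plus 5.3 kcal/mol, margin 0.6 kcal/mol (how far that range reaches from its median: at least four in five of the counted steps stay within that margin); such a margin covers the correction alone and says nothing of how accurate either reaction energy is. For this step the count of molecules alone leads to -64.2 kcal/mol, the calculation to -63.0 kcal/mol: a gap of 1.2 kcal/mol, outside the count's margin of 1.1 kcal/mol. With the class known, -68.7 kcal/mol plus 5.3 kcal/mol comes to -63.4 kcal/mol, which leaves 0.4 kcal/mol to the computed -63.0 kcal/mol, inside the class's margin of 0.6 kcal/mol; the nearer estimate is the class's.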